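Which bonds have to be made and broken in `CO[C:4](=[CH2:2])[N-:6][N+:1]#[C:5]C1CCCC1>>CO[C:4]1=[N:6][N:1]=[C:5](C2CCCC2)[CH2:2]1`? One bond forms, C5-C2, and no bond breaks. C4-C2 drops to a single bond and N6-C4 rises to a double bond, while C5-N1, a triple bond as drawn, ends as a double bond. As drawn, from left to right, this step is a 1,5-electrocyclisation of an N-vinyl nitrile imine. C4 carries the methoxy group, C5 the cyclopentyl group, and C2 is a methylene end. The open chain of five atoms closes to a ring of five atoms.

What has to be known first? How close do C5 and C2 come at the saddle point? The optimised structure has a C5-C2 distance of 2.48 Å at the transition state, to be set beside a C5-C2 distance of 1.51 Å at the product end of the path. And how far has the bond itself come? The charges are IAO charges and the bond orders are of Wiberg's kind, in the IAO basis, at B3LYP-D3(BJ)/def2-SVP. On that scale the saddle point has a C5-C2 bond order of 0.28 at the transition state, and C5-C2 stands at 22% of its change in bond order. What of the bonds that change order around it? The same structure holds a C4-C2 bond order of 1.48 and an N6-C4 bond order of 1.27, beside a C5-N1 bond order of 2.09. And N6-N1, drawn single at both ends? Here the saddle point has an N6-N1 bond order of 1.31.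

Does the closing bond pull charge from C2 toward C5? The calculation places -0.45 e on C2 at the reactant end of the path and -0.45 e on C2 at the transition state. For the other end of the new bond it places 0.00 e on C5 at the reactant end of the path and 0.08 e on C5 at the transition state. Where, then, does the structure lie between reactant and product? This is an early transition state.

Only now comes the height: how high is the barrier, and where does the step end? What follows is free energy (low modes after Grimme, 1 atm) at ωB97X-D/def2-TZVP on geometries from B3LYP-D3(BJ)/def2-SVP in the gas phase, with each barrier counted from the minimum at the reactant end of the path, wherever nothing else is named. The climb to the saddle point comes out as a 13.6 kcal/mol barrier above the minimum at the reactant end of the path, in free energy (low modes after Grimme, 1 atm) at ωB97X-D/def2-TZVP//B3LYP-D3(BJ)/def2-SVP in the gas phase. The path closes with a -49.4 kcal/mol reaction energy between the minima at the two ends of the path, in free energy (low modes after Grimme, 1 atm) at ωB97X-D/def2-TZVP//B3LYP-D3(BJ)/def2-SVP in the gas phase.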